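`CC[S:9]([CH2:3][CH3:8])=[N:7]S(=O)(=O)c1ccccc1F`

At the sulfur S9 the structure as drawn shows two ethyl groups and a double bond to the nitrogen N7, and N7 bears an arylsulfonyl group whose benzene ring has a fluorine on the carbon next to the one bound to the sulfonyl sulfur: `CC[S:9]([CH2:3][CH3:8])=[N:7]S(=O)(=O)c1ccccc1F>>[CH2:8]=[CH2:3].CC[S:9][NH:7]S(=O)(=O)c1ccccc1F`. The step drawn here, read from left to right, is a syn elimination of a sulfilimine over five centres, the nitrogen taking the beta hydrogen, giving an alkene and a sulfenamide. The left side holds one molecule, the sulfilimine. One of its two ethyl groups is the reacting one: C3 is the methylene carbon of that group, bound to S9, and C8 is its methyl carbon, which carries H8 beside two further hydrogens. Apart from each other, C8 has hydrogens as its sole substituents, and C3 has two hydrogens and S9. The right side holds two molecules. One is ethene, built from C3 and C8, with two hydrogens on each carbon. The other is the sulfenamide, in which S9 bears the remaining ethyl group and N7, while N7 bears the former H8 and the arylsulfonyl group. H8 passes from C8 to N7: H8-C8 breaks and H8-N7 forms, a new bond on the product side. C3-S9 breaks as well, and ethene leaves with C3 and C8 as its two carbons. C8-C3, drawn single on the left, rises to a double bond. The sulfur-nitrogen bond, drawn double on the left, is drawn single on the right. All energies are electronic energies in the gas phase; the geometries come from B3LYP-D3(BJ)/def2-SVP and stay the same at both levels; a reaction energy is the difference between the separate, relaxed molecules of the two sides. The reaction energy of this step is 2.1 kcal/mol at B3LYP-D3(BJ)/def2-SVP, 5.1 kcal/mol at B3LYP-D3(BJ)/def2-TZVP; the shift is +3.0 kcal/mol. Within the class, over 95 counted steps, the median shift is +3.6 kcal/mol and eight of ten fall between +2.5 kcal/mol and +4.8 kcal/mol; this step, one of those counted, lies inside that span. For a further step in this class, the reaction energy at B3LYP-D3(BJ)/def2-TZVP is estimated as the one at B3LYP-D3(BJ)/def2-SVP plus 3.6 kcal/mol, give or take 1.2 kcal/mol, that span's farthest reach from its median; what the margin covers is the shift's spread among the counted steps, not the error of either level. Worked on this step, 2.1 kcal/mol plus 3.6 kcal/mol makes 5.7 kcal/mol; at B3LYP-D3(BJ)/def2-TZVP the calculation gives 5.1 kcal/mol; the difference, 0.6 kcal/mol, is inside the margin; without the median shift the two values lie 3.0 kcal/mol apart.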